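Question: how high is the barrier of the step `CC[C:8]#[CH:7].Cl[B:1](Cl)[Cl:4]>>CC/[C:8](=[CH:7]/[Cl:4])[B:1](Cl)Cl`, and from what is it counted?

In the alkyne, C8 carries the ethyl group and C7 is the terminal carbon with its one hydrogen. B1 carries three chlorine atoms, Cl4 among them. C8-B1 and C7-Cl4 are new bonds, B1-Cl4 breaks, and C8-C7 drops to a double bond. The step drawn here, read from left to right, is a haloboration of an alkyne, boron and the halogen adding to one side over four centres.

From the structures one would expect a strongly Lewis-acidic borane lacking any donor to engage the alkyne readily. The forecaster judged that the four-centre arrangement would be reached without great cost. The forecaster reasoned that trading a pi bond and a boron-chlorine bond for new bonds from carbon to boron and chlorine would make the addition clearly downhill. It thought that boron would stay trigonal and gain some conjugation with the new vinyl group.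

For the numbers, the level is ωB97M-V/def2-TZVP//B3LYP-D3(BJ)/def2-SVP in the gas phase and the energies are given in electronic energy, unless something else is named; a barrier is counted from the separated molecules. The calculation finds a barrier in electronic energy above the separated molecules at ωB97M-V/def2-TZVP//B3LYP-D3(BJ)/def2-SVP in the gas phase that comes to 17.4 kcal/mol. The blind forecast of 16.0 kcal/mol for the barrier in electronic energy above the separated molecules at ωB97M-V/def2-TZVP//B3LYP-D3(BJ)/def2-SVP in the gas phase came out 1.4 kcal/mol too low, which counts as a hit.

The same saddle point can now be taken through the kinds of energy, one at a time. The first correction gives a barrier in electronic energy with zero-point energy above the separated molecules at ωB97M-V/def2-TZVP//B3LYP-D3(BJ)/def2-SVP in the gas phase that comes to 18.0 kcal/mol. For the enthalpy, the count stands at a barrier in enthalpy above the separated molecules at ωB97M-V/def2-TZVP//B3LYP-D3(BJ)/def2-SVP in the gas phase that comes to 17.6 kcal/mol.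

The free energy of activation is the difference in Gibbs free energy between the saddle point and the starting point, the quantity that enters the rate constant of the step.

The harmonic treatment yields a barrier in free energy (harmonic, 1 atm) above the separated molecules at ωB97M-V/def2-TZVP//B3LYP-D3(BJ)/def2-SVP in the gas phase that comes to 29.5 kcal/mol. Going from electronic energy to free energy (harmonic, 1 atm) at B3LYP-D3(BJ)/def2-SVP in the gas phase raises the barrier, counted from the separated molecules, by 12.1 kcal/mol. The treatment of the low modes changes that count to a barrier in free energy (low modes after Grimme, 1 atm) above the separated molecules at ωB97M-V/def2-TZVP//B3LYP-D3(BJ)/def2-SVP in the gas phase that comes to 29.9 kcal/mol. A change of standard state gives a barrier in free energy (harmonic, 1 M) above the separated molecules at ωB97M-V/def2-TZVP//B3LYP-D3(BJ)/def2-SVP in the gas phase that comes to 27.6 kcal/mol. With both changes in place, the result is a barrier in free energy (low modes after Grimme, 1 M) above the separated molecules at ωB97M-V/def2-TZVP//B3LYP-D3(BJ)/def2-SVP in the gas phase that comes to 28.0 kcal/mol.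

Now the zero of the count. The two molecules can also meet in a complex, and that complex offers a second starting point. The climb from there is a barrier in electronic energy above the complex of the two partners at ωB97M-V/def2-TZVP//B3LYP-D3(BJ)/def2-SVP in the gas phase that comes to 21.4 kcal/mol. In free energy, the same starting point gives a barrier in free energy (harmonic, 1 M) above the complex of the two partners at ωB97M-V/def2-TZVP//B3LYP-D3(BJ)/def2-SVP in the gas phase that comes to 24.5 kcal/mol.

Next comes the distance between the two zeros themselves. Counted from the complex of the two partners the barrier in electronic energy at B3LYP-D3(BJ)/def2-SVP in the gas phase is 6.0 kcal/mol higher than counted from the separated molecules. Keep basis-set superposition in mind: with a double-zeta basis, partners that sit close use each other's basis functions, so the complex and the saddle point both come out a few kcal/mol too low relative to the separated molecules.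

Where the step leads is the last question. The step has a reaction energy of -11.8 kcal/mol in electronic energy between the minima at the two ends of the path at B3LYP-D3(BJ)/def2-SVP in the gas phase. The path shows a reaction energy of -10.6 kcal/mol in electronic energy between the minima at the two ends of the path at ωB97M-V/def2-TZVP//B3LYP-D3(BJ)/def2-SVP in the gas phase. The calculation reaches a reaction energy of -15.2 kcal/mol in electronic energy between the separate, relaxed molecules of the two sides at ωB97M-V/def2-TZVP//B3LYP-D3(BJ)/def2-SVP in the gas phase. The blind forecast of -28.0 kcal/mol for the reaction energy in electronic energy between the separate, relaxed molecules of the two sides at ωB97M-V/def2-TZVP//B3LYP-D3(BJ)/def2-SVP in the gas phase came out 12.8 kcal/mol too low.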